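Bonds first, and here is the step they come from: `[Rh+2:6]<-1<-2<-3<-4(<-[n:1]5nc6c([n+]([O-])c5-c5[cH:4]cccc5)C(C)(C)OC6(C)C)(<-[cH]5[cH]4[cH-]1[cH]3[cH]52)[O:5]C(C(C)(C)C)=[O:3]>>[Rh+2:6]<-1<-2<-3<-4<-5([c:4]6c(cccc6)-c6[n+](c7C(OC(C)(c7n[n:1]65)C)(C)C)[O-])(<-[cH]5[cH]1[cH-]2[cH]3[cH]54)<-[O:5]=C(C(C)(C)C)[OH:3]` By the drawing, Rh6-C4 and H4-O3 form, and C4-H4 breaks. Behind both energies and geometries stands OrbMol v2, a neural network potential. At the start Rh6 bears cyclopentadienyl and pivalate. The cyclopentadienyl ring sits side-on, and the pivalate reaches the metal through O5, leaving its other oxygen, O3, with no tie to rhodium. The third donor is N1, which belongs to a six-membered ring with three nitrogens, one of them carrying an oxygen. Fused to that ring is a five-membered ring with one oxygen and four methyl groups. The carbon beside N1 bears a phenyl ring, and C4 is an ortho carbon of that phenyl, holding H4. In kind, the step is a metalation of an aromatic carbon by rhodium, with the proton passed to a bound carboxylate. The new metal-carbon bond closes a five-membered ring of Rh6, N1, two carbons and C4, and the pivalate ends up as an acid on rhodium through O5, with the former H4 on O3.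

Now the open questions. How far has the metal come when the proton is in flight? Does H4 travel on a straight line? Do N1 and O5 stay on rhodium?

At the start C4 is within reach of Rh6, a contact that is not drawn. Rh6-C4 measures 2.21 Å at the transition state, against 2.49 Å in the reactant form and 2.01 Å in the product form. C4-H4 goes from 1.09 Å in the reactant form to 1.26 Å in the transition state, and H4-O3 runs from 1.42 Å at the saddle to 0.98 Å in the product form. At the saddle point the angle C4-H4-O3 comes to 163°. In the reactant form Rh6-N1 is 2.08 Å, at the saddle point 2.07 Å, in the product form 2.06 Å. Rh6-O5 goes from 2.02 Å through 2.05 Å at the saddle point to 2.14 Å. The angle N1-Rh6-C4 is 77° in the transition state and 79° in the product form.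

What does the climb cost, and where does the step end? OrbMol v2 was fitted to ωB97M-V/def2-TZVPD; a small network trained at this level on like steps corrected its electronic energies. The system is a singly charged cation, treated without a counterion. Barriers count from the first minimum, as gas-phase electronic energy. The path crosses a saddle point 4.4 kcal/mol above the start. A single initial conformer stands behind the barrier. The barrier starts from the form with a free carboxylate arm, not from the chelate. The end lies 18.5 kcal/mol below the start, and from there the step faces a return barrier of 22.9 kcal/mol. The electronic energies hold no zero-point energy, while a hydrogen moves in this step.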